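Look at this step with me: `N#Cc1ccc([C:3](=[S:4])[O:5][c:1]2ccccc2)cc1>>N#Cc1ccc([C:3]([S:4][c:1]2ccccc2)=[O:5])cc1`. The step drawn here, read from left to right, is a 1,3 shift of an aryl group from oxygen to sulfur in O-aryl thiono compounds.

Which bonds have to be made and which broken? C1-S4 forms and C1-O5 breaks. What are the two molecules? The one on the left, `N#Cc1ccc([C:3](=[S:4])[O:5][c:1]2ccccc2)cc1`, is a thiono ester: C3 has a double bond to S4 and a single bond to O5, and O5 links C3 to a phenyl ring through C1. The one on the right, `N#Cc1ccc([C:3](=[O:5])[S:4][c:1]2ccccc2)cc1`, is a thioester: S4 now links C3 to that phenyl ring through C1, and O5 is the terminal atom. Between these two drawings, O5-C3 rises to a double bond and C3-S4 drops to a single bond.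

How many neighbours do the two chalcogen atoms have? On the left, O5 has two, C3 and C1, and S4 has one, C3. On the right, S4 has two, C3 and C1, and O5 has one, C3. Do you see any formal charges? Neither side carries one.

What else sits at C3? Its third partner, on both sides, is a carbon of a benzene ring, and that ring has a cyano group para to C3. And at C1? You are looking at a ring carbon of a phenyl group with no substituent, flanked by two ring carbons that each carry a hydrogen.

Each reaction energy is taken between the reactant and the product, each at its lowest located minimum; the energies are electronic, in the gas phase; one set of geometries, optimised at B3LYP-D3(BJ)/def2-SVP, serves both levels. At M06-2X/def2-TZVP this step's reaction energy is -9.5 kcal/mol; at ωB97M-V/def2-TZVP it is -10.8 kcal/mol; the shift is -1.3 kcal/mol. In this class, with 253 steps counted, the shift has a median of -1.2 kcal/mol, eight of ten from -1.5 kcal/mol to -1.1 kcal/mol; this step, one of those counted, lies inside that span. With a further step of this class in hand, the estimate of the reaction energy at ωB97M-V/def2-TZVP is the value at M06-2X/def2-TZVP less 1.2 kcal/mol, allowing 0.3 kcal/mol (how far that span reaches from its median); that margin is on the change of level alone. This step by the rule: -9.5 kcal/mol less 1.2 kcal/mol comes to -10.7 kcal/mol; the calculation at ωB97M-V/def2-TZVP has -10.8 kcal/mol; the two values lie 0.1 kcal/mol apart, inside the margin; if the 1.2 kcal/mol is left out, the gap comes to 1.3 kcal/mol.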